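Notes to self, barrier bookkeeping for one saddle point. In `CC(=O)[C:7]1=[CH:12][CH2:9][CH2:5][CH:1]=[C:13]1C` the ring carries an acetyl group on C7 and a methyl group on C13, and C7 and C13 are bonded to each other. C12 sits next to C7, C1 sits next to C13, and the two ring methylene carbons, C9 and C5, are bonded to each other between them. The partner `Cl[C:3]#[CH:2]` has chlorine on C3 and one hydrogen on C2. The whole step as drawn: `CC(=O)[C:7]1=[CH:12][CH2:9][CH2:5][CH:1]=[C:13]1C.Cl[C:3]#[CH:2]>>CC(=O)[c:7]1[cH:12][cH:9][cH:5][cH:1][c:13]1C.Cl[CH:3]=[CH2:2]`.

Reading the labels: H9 goes from C9 to C2, and H5 goes from C5 to the chlorine-bearing C3. C9-H9 and C5-H5 break, H9-C2 and H5-C3 form, C2-C3 drops from a triple to a double bond, and C9-C5 gains double-bond character. As drawn, from left to right, this step is a transfer of two hydrogens from a cyclohexadiene to an alkyne, drawn as one step.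

How high is the climb to this saddle point? Which number do I write down as "the barrier"? How far does it move with the kind of energy, and how far with the place where the count starts?

Setting for these notes: the setting, unless another is named: electronic energy, ωB97M-V/def2-TZVP//B3LYP-D3(BJ)/def2-SVP, the gas phase, with a barrier measured from the separated molecules. The calculation finds a barrier that comes to 33.2 kcal/mol in electronic energy above the separated molecules at ωB97M-V/def2-TZVP//B3LYP-D3(BJ)/def2-SVP in the gas phase. Next on the ladder comes a barrier that comes to 30.5 kcal/mol in electronic energy with zero-point energy above the separated molecules at ωB97M-V/def2-TZVP//B3LYP-D3(BJ)/def2-SVP in the gas phase. Then I note a barrier that comes to 29.9 kcal/mol in enthalpy above the separated molecules at ωB97M-V/def2-TZVP//B3LYP-D3(BJ)/def2-SVP in the gas phase. The thermal step after that brings a barrier that comes to 40.9 kcal/mol in free energy (harmonic, 1 atm) above the separated molecules at ωB97M-V/def2-TZVP//B3LYP-D3(BJ)/def2-SVP in the gas phase.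

Grimme's treatment gives each vibration an entropy between that of a harmonic oscillator and that of a free rotor, closer to the rotor the softer the vibration, while zero-point energy and enthalpy stay harmonic. With it the saddle point comes out at a barrier that comes to 41.9 kcal/mol in free energy (low modes after Grimme, 1 atm) above the separated molecules at ωB97M-V/def2-TZVP//B3LYP-D3(BJ)/def2-SVP in the gas phase. Switching the standard state brings a barrier that comes to 39.0 kcal/mol in free energy (harmonic, 1 M) above the separated molecules at ωB97M-V/def2-TZVP//B3LYP-D3(BJ)/def2-SVP in the gas phase. The same switch on the Grimme line gives a barrier that comes to 40.0 kcal/mol in free energy (low modes after Grimme, 1 M) above the separated molecules at ωB97M-V/def2-TZVP//B3LYP-D3(BJ)/def2-SVP in the gas phase.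

All of that counts from the two molecules apart. The partners also form a complex, and that complex is a second zero. Counting from it, the calculation has a barrier that comes to 37.2 kcal/mol in electronic energy above the complex of the two partners at ωB97M-V/def2-TZVP//B3LYP-D3(BJ)/def2-SVP in the gas phase. On the Grimme line the second zero gives a barrier that comes to 35.3 kcal/mol in free energy (low modes after Grimme, 1 atm) above the complex of the two partners at ωB97M-V/def2-TZVP//B3LYP-D3(BJ)/def2-SVP in the gas phase.

How far apart do the two zeros lie on the geometry level? Counted from the complex of the two partners the barrier in electronic energy at B3LYP-D3(BJ)/def2-SVP in the gas phase is 5.8 kcal/mol higher than counted from the separated molecules. The depth of the complex is no sharp number here: in a double-zeta basis close partners borrow each other's basis functions, and that lowers both the complex and the transition state by a few kcal/mol against the separated molecules.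

Last, where the step leads: the ring ends up as `CC(=O)c1ccccc1C` and the alkyne as `C=CCl`. The step has a reaction energy that comes to -57.7 kcal/mol in electronic energy between the minima at the two ends of the path at ωB97M-V/def2-TZVP//B3LYP-D3(BJ)/def2-SVP in the gas phase. The path also shows a reaction energy that comes to -62.5 kcal/mol in electronic energy between the minima at the two ends of the path at B3LYP-D3(BJ)/def2-SVP in the gas phase.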